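Start with the groups on and next to the reacting atoms, and read them straight off the drawing: `C[Si](C)(C)O[C:7]([CH:2]=[CH2:9])=[CH2:8].[CH2:5]=[S:1]>>C[Si](C)(C)O[C:7]1=[CH:2][CH2:9][CH2:5][S:1][CH2:8]1`. As drawn, from left to right, this step is a hetero-Diels-Alder reaction of a diene with a thiocarbonyl compound.

What sits at the four carbons of the diene? On the left you have `[CH2:9]=[CH:2][C:7](=[CH2:8])O[Si](C)(C)C`, a butadiene with a single substituent. That substituent is a trimethylsilyloxy group, and it stands on C7, an inner carbon of the diene. Right beside it, C2 carries one hydrogen. C8 and C9, the two ends of the diene, are unsubstituted methylene ends. And the partner? It is `[CH2:5]=[S:1]`, thioformaldehyde, in which C5 is a methylene carbon and S1 bears no further group.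

What do you find on the right? One molecule, `C[Si](C)(C)OC1=CCCSC1`, a silyl enol ether. It holds a six-membered ring of five carbons and one sulfur.

Which bonds are new? There are two. C9-C5 forms between one end of the diene and the carbon of the partner. C8-S1 forms between the other end and the sulfur. Which double bonds are gone? C9-C2 drops to a single bond. C7-C8 drops to a single bond. C5-S1 drops to a single bond. Where does the ring's double bond lie? C2-C7 rises to a double bond.

In this class two molecules become one; a reaction energy here is the product side's energy less the reactant side's, taken between the separate, relaxed molecules of the two sides; energies, geometries and harmonic frequencies alike come from B3LYP-D3(BJ)/def2-SVP, gas phase. The correction of this step is +5.4 kcal/mol: its reaction energy is -45.8 kcal/mol in electronic energy and -40.4 kcal/mol with zero-point energy. Joining two molecules into one turns part of their free motion into vibrations; each vibration holds zero-point energy even at absolute zero, and the product side carries more of that energy: the surplus is the correction. For the 30,156 computed steps of whatever class in which two molecules become one, the largest with 28 non-hydrogen atoms, the median correction is +4.5 kcal/mol, four in five from +3.4 kcal/mol to +5.6 kcal/mol; so the rule by the count of molecules reads, for a step of no known class: its electronic reaction energy plus 4.5 kcal/mol, with 1.1 kcal/mol as the margin. That count is mostly of cycloadditions, though, and a whole class of any kind can lie outside its margin. In this class by itself 160 steps are counted: a median correction of +3.9 kcal/mol, with four in five from +3.1 kcal/mol to +4.7 kcal/mol; this step lies over that range. The reaction energy with zero-point energy of a further step of this class is estimated as its electronic reaction energy plus 3.9 kcal/mol, the margin being 0.8 kcal/mol, that range's farthest reach from its median, which covers at least four in five of the counted steps; such a margin covers the correction alone and says nothing of how accurate either reaction energy is. For this step the estimate by the count of molecules is -41.3 kcal/mol, the computed value -40.4 kcal/mol: 0.9 kcal/mol away, inside the count's margin of 1.1 kcal/mol. Worked with the class's median, -45.8 kcal/mol plus 3.9 kcal/mol comes to -41.9 kcal/mol, which lies 1.5 kcal/mol from the computed -40.4 kcal/mol, outside the class's margin of 0.8 kcal/mol; on this step the rule by the count of molecules is the closer of the two.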